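The forecaster thought at once of a four-centre fragmentation on seeing `C[CH:5](O)[C:9](N)(ON)[OH:1]` beside `NO[C:9](N)=[O:1]` and `C[CH2:5]O`. As drawn, C9 carries an amino group, an aminooxy group and the hydroxyl group made of O1 and H1, and it is bonded to C5, which bears a methyl group and a hydroxyl group of its own. Between the reactant and the products the bond C5-H1 forms, H1-O1 breaks and C5-C9 breaks, while C9-O1 rises to a double bond. The four reacting atoms form a ring of four atoms at the transition state.

The forecaster reasoned that such a ring would be badly arranged for handing a hydrogen to carbon. It argued that the hydrogen would have to shift with poor overlap, that a saturated carbon-carbon bond should be a poor source of electrons, and that no cyclic delocalisation would compensate. The forecaster judged that the substituents on C9 and the hydroxyl group on C5 would bring the barrier down only in part. It expected a barrier above those of six-centre processes. On the geometry, the forecaster pictured the hydrogen roughly between its two partners. The new bond to C5 should then be stretched beyond its final length, and the bond to O1 should be lengthened. The forecaster weighed an expected release of energy against a barrier that it thought to be mostly geometric in origin. The forecaster concluded that the transition state would be central.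

The RGD1 data set gives the saddle point and the energies: electronic energies at B3LYP-D3/TZVP in the gas phase, each side as the set optimised it, each molecule on its own. Ours, on the set's geometries, are the bond orders (Wiberg, IAO basis) and the IAO charges, at B3LYP-D3(BJ)/def2-SVP. The set assigned the saddle point to this reaction with a trained classifier, and it reports no path followed from it at a DFT level.

The geometry of the four-membered ring is the natural place to begin. For the new bond to carbon, the optimised saddle point has a C5-H1 distance of 1.63 Å at the transition state. The forecast of 1.40 Å for C5-H1 was 0.23 Å too short. The hydrogen's other partner is O1, and here the structure shows an H1-O1 distance of 1.13 Å. On this second length, the forecast of 1.25 Å for H1-O1 was 0.12 Å too long, which counts as a hit. For the carbon-carbon bond the same structure has a C5-C9 distance of 2.35 Å.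

The bond orders describe the same single picture in another currency. They show C5-H1 with a bond order of 0.27, H1-O1 with a bond order of 0.48 and C5-C9 with a bond order of 0.23. The carbonyl in the making appears as C9-O1 with a bond order of 1.14. Expressed as shares of each bond's change between reactant and products, C5-C9 has made 75% of its change in bond order, and C5-H1 has made 27% of its change in bond order. For the oxygen-hydrogen bond, H1-O1 has made 43% of its change in bond order. Comparing the carbon-carbon bond with each of the two bonds to hydrogen, C5-C9 is further along than C5-H1 at the transition state, and at the transition state, H1-O1 is less advanced than C5-C9. Averaging gives the measure of position: the three forming and breaking bonds have made 48% of their change in bond order on average at the transition state. As to where the saddle point lies between the two sides, the blind forecast that the transition state would be central holds: the saddle point is central.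

The energies come next. The data set assigns the fragmentation a reaction energy that comes to -5.0 kcal/mol. The way back, adding ethanol's C5-H1 bond across the carbonyl group, has a reverse barrier above the separate products that comes to 76.3 kcal/mol. In the forward direction the calculation finds a 71.3 kcal/mol barrier above the reactant. The blind forecast of 55.0 kcal/mol for the barrier was 16.3 kcal/mol too low.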